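`CCC[C:8]1=[CH:4][CH2:1][C:5](C)=[CH:10][CH2:6]1`

The reacting atoms of this case lie in a six-membered ring with two drawn double bonds, C4-C8 and C10-C5. C1 and C6 are the two methylene carbons, and they stand opposite each other in the ring. C1 is joined to C4 and C5, and C6 is joined to C8 and C10. Each carries one named hydrogen, H1 on C1 and H6 on C6, and one further hydrogen that stays on the ring. A methyl group sits on C5, next to C1, and a propyl group sits on C8, next to C6. The step as drawn is `CCC[C:8]1=[CH:4][CH2:1][C:5](C)=[CH:10][CH2:6]1>>CCC[c:8]1[cH:4][cH:1][c:5](C)[cH:10][cH:6]1.[H][H]`. As drawn, from left to right, this step is a loss of dihydrogen from a cyclohexa-1,4-diene to an arene. H1-H6 forms, while H1-C1 and C6-H6 break.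

The forecaster reasoned that the two alkyl groups would do little to tell the two methylene positions apart. It reasoned that neither bond should break noticeably ahead of the other, and that H1-C1 and C6-H6 would go together. The forecaster expected one stage, with no intermediate and no hidden second stage. The forecaster argued that the two hydrogens would have to travel across the ring, and that this would make the transition state central. The forecaster thought the barrier should come mostly from the cost of stretching two carbon-hydrogen bonds before the bonding between the hydrogens would pay it back.

Turning to the calculation, the level is B3LYP-D3(BJ)/def2-SVP in the gas phase and the energies are given in electronic energy, unless something else is named; a barrier is counted from the minimum at the reactant end of the path. Throughout, by bond order is meant the Wiberg bond order in the IAO basis, by charge the IAO charge. How many stages does the path run through? The blind forecast that the path would run in one stage holds: the path runs in one stage.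

The atoms to watch on the way up are H1 and H6, along with C1 and C6, which hold them. 26% into the stretch of the path in which the bonds change, the electronic energy at B3LYP-D3(BJ)/def2-SVP in the gas phase stands at 43.7 kcal/mol above the minimum at the reactant end of the path; H1-H6 is 1.18 Å long (bond order 0.26), H1-C1 is 1.40 Å long (0.62), C6-H6 is 1.40 Å long (0.62). Where does the transition state lie? The transition state comes at 35% of the stretch of the path in which the bonds change. The blind forecast that the transition state would be central holds: the three forming and breaking bonds have made 48% of their change in bond order at the transition state, on average: by that measure (under 40% early, over 60% late) it is central; where it lies on the way, in per cent of the stretch, is another measure. What of the sequence of H1-C1 and C6-H6? The blind forecast that the two bonds would change together along the path holds: along the path H1-C1 and C6-H6 change together.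

How high is the transition state? The calculation gives a barrier in electronic energy above the minimum at the reactant end of the path at ωB97M-V/def2-TZVP//B3LYP-D3(BJ)/def2-SVP in the gas phase that comes to 50.3 kcal/mol. The path's own profile carries a barrier in electronic energy above the minimum at the reactant end of the path at B3LYP-D3(BJ)/def2-SVP in the gas phase that comes to 46.5 kcal/mol. The blind forecast of 45.0 kcal/mol for the barrier in electronic energy above the minimum at the reactant end of the path at B3LYP-D3(BJ)/def2-SVP in the gas phase was 1.5 kcal/mol too low, which counts as a hit.

Past the transition state, the bond to read is H1-H6, with H1-C1 and C6-H6 beside it. 95% into the stretch of the path in which the bonds change, the electronic energy at B3LYP-D3(BJ)/def2-SVP in the gas phase stands at 22.8 kcal/mol above the minimum at the reactant end of the path; H1-H6 is 0.77 Å long (bond order 0.93), H1-C1 is 2.10 Å long (0.05), C6-H6 is 2.10 Å long (0.05). The point at 95% of that stretch is not the path's end: its energy stands 24.0 kcal/mol above the minimum at the product end of the path. The step comes with a -1.2 kcal/mol reaction energy in electronic energy between the minima at the two ends of the path at B3LYP-D3(BJ)/def2-SVP in the gas phase.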